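Let us put the reaction on the board and stay with it a while: `CC/[N+:3](=[N:8]\C)[CH2-:2].[H]/N=[CH:9]/N>>[H]/N=[C:9](/N)[N:8](C)[N:3](CC)[CH3:2]`. On seeing these structures the forecaster thought of a dipole and mistook its carbon end C2 for the nucleophilic, basic end; in an azomethine imine such as this, the nucleophilic end is the terminal nitrogen, N8. Partner A is `[CH2-:2]/[N+:3](CC)=[N:8]/C`, which bears C2, N3 and N8, and partner B is `[H]/N=[CH:9]/N`, which bears H9 and C9.

Before we go on with that thought, we read the drawing. In partner A, C2 carries the formal negative charge and N3 the formal positive charge, and N3 is doubly bonded to N8, which bears a methyl group. In partner B, C9 bears H9 and two nitrogens. On the product side, C2-H9 and N8-C9 are new and C9-H9 is lost, so H9 passes from C9 to C2, C2 ends as a methyl group and C9 ends with three nitrogens on it. N8-N3 drops to a single bond. Followed around, these bonds link C2, H9, C9, N8 and N3 in turn, a ring of five atoms at the transition state.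

Now back to the forecaster. It pictured H9 leaving C9 and N8 closing onto that same carbon in one compact group transfer. The forecaster judged that a transfer of this kind should demand a real climb. It reasoned that the amidine nitrogens would ease that climb by stabilising positive character at C9, and, from its mistaken view of the dipole, that C2 would be an excellent acceptor of the hydrogen. The forecaster reasoned that H9 moved between two carbons of comparable ability to hold it, so its transfer should sit near the midpoint at the saddle. It expected C2-H9 to stand longer than C9-H9 there. The forecaster concluded that the transition state would sit in the middle of the path.

We now leave the reasoning and open the calculation. For everything that comes, barriers are counted from the complex of the two partners; unless something else is named they are given in electronic energy, in the gas phase, at M06-2X/def2-TZVP//B3LYP-D3(BJ)/def2-SVP. The path runs in one stage, and that lets us go straight to a single saddle point.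

Which orbitals face each other across the two molecules? The calculation places the HOMO of partner A at -4.7 eV at B3LYP-D3(BJ)/def2-SVP and the LUMO of partner B at 1.0 eV at B3LYP-D3(BJ)/def2-SVP. Partner B brings the HOMO of partner B at -6.4 eV at B3LYP-D3(BJ)/def2-SVP, opposite the LUMO of partner A at -0.4 eV at B3LYP-D3(BJ)/def2-SVP. The gap from the HOMO of partner A to the LUMO of partner B at B3LYP-D3(BJ)/def2-SVP, 5.8 eV, is smaller than the gap from the HOMO of partner B to the LUMO of partner A at B3LYP-D3(BJ)/def2-SVP, 6.1 eV.

Where does the travelling hydrogen stand? We begin on the carbon that gives it up, and there the optimised structures have C9-H9 measuring 1.10 Å at the reactant end of the path and C9-H9 measuring 1.36 Å at the transition state. The forecast of 1.30 Å for C9-H9 came out 0.06 Å too short, which counts as a hit. We cross to the carbon that receives it, where we read C2-H9 measuring 1.11 Å at the product end of the path and C2-H9 measuring 1.43 Å at the transition state. The forecast of 1.45 Å for C2-H9 came out 0.02 Å too long, which counts as a hit. The new link to nitrogen shows N8-C9 measuring 1.41 Å at the product end of the path and N8-C9 measuring 2.08 Å at the transition state.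

Lengths alone make an awkward ruler, so we take up a second one. Charges are IAO charges and bond orders are Wiberg bond orders in the IAO basis, at B3LYP-D3(BJ)/def2-SVP. The three bonds that form or break stand at C2-H9 with a bond order of 0.44 at the transition state, N8-C9 with a bond order of 0.38 and C9-H9 with a bond order of 0.49. Inside partner A we find C2-N3 with a bond order of 1.22 and N8-N3 with a bond order of 1.23.

How far has each bond come? C2-H9 stands at 47% of its change in bond order, and C9-H9 stands at 47% of its change in bond order. N8-C9 stands at 35% of its change in bond order. On average the three forming and breaking bonds stand at 43% of their change in bond order, and the calculation adds a synchronicity of 0.91 at the transition state. As for the place of the saddle on the path, the blind forecast that the transition state would be central holds: this is a central transition state.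

What do the atoms that meet carry? We set C2 with a charge of -0.35 e at the reactant end of the path beside C2 with a charge of -0.26 e at the transition state. Its counterpart in partner A has N8 with a charge of -0.35 e at the reactant end of the path beside N8 with a charge of -0.26 e at the transition state. On partner B we have C9 with a charge of 0.14 e at the reactant end of the path beside C9 with a charge of 0.18 e at the transition state. The hydrogen in transit has H9 with a charge of 0.11 e at the reactant end of the path beside H9 with a charge of 0.09 e at the transition state. Counted by molecule, the saddle has a net charge of 0.01 e on partner A at the transition state and a net charge of -0.01 e on partner B at the transition state.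

That leaves the energies, and we start with the price of reshaping the two molecules. The electronic distortion energy of partner A at B3LYP-D3(BJ)/def2-SVP in the gas phase, 23.3 kcal/mol, and that of partner B, 23.9 kcal/mol, are about the same. Against that stands an electronic interaction energy of -23.3 kcal/mol between the two distorted partners at the transition state at B3LYP-D3(BJ)/def2-SVP in the gas phase. The 23.3 kcal/mol of electronic energy to distort partner A, the 23.9 kcal/mol of electronic energy to distort partner B and the electronic interaction energy of -23.3 kcal/mol between them add up to the barrier of 23.9 kcal/mol in electronic energy above the separated molecules at B3LYP-D3(BJ)/def2-SVP in the gas phase.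

The step as a whole comes with a reaction energy of -38.6 kcal/mol in electronic energy between the minima at the two ends of the path at M06-2X/def2-TZVP//B3LYP-D3(BJ)/def2-SVP in the gas phase.

One number remains on the board, the climb from the complex. For it the calculation gives a barrier in electronic energy above the complex of the two partners at M06-2X/def2-TZVP//B3LYP-D3(BJ)/def2-SVP in the gas phase that comes to 37.9 kcal/mol. The blind forecast of 32.0 kcal/mol for the barrier in electronic energy above the complex of the two partners at M06-2X/def2-TZVP//B3LYP-D3(BJ)/def2-SVP in the gas phase came out 5.9 kcal/mol too low.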